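`COC(=O)[C:1]1=[C:4](C(=O)OC)[C@H:8]2CC[C@@H:7]1[C:3]2=[O:9]`

The bonds that have to break are C8-C3 and C7-C3, in this step: `COC(=O)[C:1]1=[C:4](C(=O)OC)[C@H:8]2CC[C@@H:7]1[C:3]2=[O:9]>>COC(=O)[C:1]1=[CH:7]CC[CH:8]=[C:4]1C(=O)OC.[C-:3]#[O+:9]`. On the left, C3 is a ketone carbon with O9 as its oxygen, and it bridges C7 and C8. A two-carbon chain also links C7 and C8. C1 is bonded to C7, C4 is bonded to C8, and each of C1 and C4 carries an ester group. The double bond between C1 and C4 sits in the ring opposite that chain. Cut both bonds to C3 and a six-membered ring remains, while C3 and O9 leave as carbon monoxide. The electrons have to be rearranged as well: C1-C7 and C8-C4 each rise to a double bond, C4-C1 drops to a single bond, and C3-O9 rises to a triple bond.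

The step drawn here, read from left to right, is a cheletropic loss of carbon monoxide from a cyclic ketone to a diene.

A chemist reading a computed barrier for this step has two plain questions. How high is the saddle point, and how far does that figure differ from one level of theory to another? The saddle point and the minima on both sides were optimised at B3LYP-D3(BJ)/def2-SVP, and every other level named below is a single point on those structures.

What follows is electronic energy at B3LYP-D3(BJ)/def2-SVP in the gas phase, with each barrier counted from the reactant at its lowest located minimum, wherever nothing else is named. For the step as drawn, the calculation finds a barrier of 32.8 kcal/mol at B3LYP-D3(BJ)/def2-SVP in the gas phase, in electronic energy, above the reactant at its lowest located minimum. The two sides are separated by a reaction energy of 8.4 kcal/mol at B3LYP-D3(BJ)/def2-SVP in the gas phase, in electronic energy, between the separate, relaxed molecules of the two sides.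

Now the single points, taken one level at a time. What does M06-2X/def2-TZVP make of the saddle point? This single point shows a barrier of 32.8 kcal/mol at M06-2X/def2-TZVP//B3LYP-D3(BJ)/def2-SVP in the gas phase, in electronic energy, above the reactant at its lowest located minimum, with a reaction energy of 2.2 kcal/mol at M06-2X/def2-TZVP//B3LYP-D3(BJ)/def2-SVP in the gas phase, in electronic energy, between the separate, relaxed molecules of the two sides. From B3LYP-D3(BJ)/def2-SVP to M06-2X/def2-TZVP//B3LYP-D3(BJ)/def2-SVP the barrier, counted from the reactant at its lowest located minimum, moves by 0.0 kcal/mol: the two values count as about the same; both barriers are in electronic energy in the gas phase.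

What of PBE0-D3(BJ)/def2-SVP? The step now carries a barrier of 39.5 kcal/mol at PBE0-D3(BJ)/def2-SVP//B3LYP-D3(BJ)/def2-SVP in the gas phase, in electronic energy, above the reactant at its lowest located minimum, alongside a reaction energy of 18.9 kcal/mol at PBE0-D3(BJ)/def2-SVP//B3LYP-D3(BJ)/def2-SVP in the gas phase, in electronic energy, between the separate, relaxed molecules of the two sides. From B3LYP-D3(BJ)/def2-SVP to PBE0-D3(BJ)/def2-SVP//B3LYP-D3(BJ)/def2-SVP the barrier, counted from the reactant at its lowest located minimum, rises by 6.7 kcal/mol; both barriers are in electronic energy in the gas phase.

The next two levels share one functional and differ in basis set. Take ωB97X-D/def2-SVP to begin with. Its single point shows a barrier of 40.5 kcal/mol at ωB97X-D/def2-SVP//B3LYP-D3(BJ)/def2-SVP in the gas phase, in electronic energy, above the reactant at its lowest located minimum, with a reaction energy of 12.0 kcal/mol at ωB97X-D/def2-SVP//B3LYP-D3(BJ)/def2-SVP in the gas phase, in electronic energy, between the separate, relaxed molecules of the two sides. From B3LYP-D3(BJ)/def2-SVP to ωB97X-D/def2-SVP//B3LYP-D3(BJ)/def2-SVP the barrier, counted from the reactant at its lowest located minimum, rises by 7.7 kcal/mol; both barriers are in electronic energy in the gas phase.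

Then comes ωB97X-D/def2-TZVP. For the same saddle point it shows a barrier of 38.4 kcal/mol at ωB97X-D/def2-TZVP//B3LYP-D3(BJ)/def2-SVP in the gas phase, in electronic energy, above the reactant at its lowest located minimum, with a reaction energy of 7.5 kcal/mol at ωB97X-D/def2-TZVP//B3LYP-D3(BJ)/def2-SVP in the gas phase, in electronic energy, between the separate, relaxed molecules of the two sides. From B3LYP-D3(BJ)/def2-SVP to ωB97X-D/def2-TZVP//B3LYP-D3(BJ)/def2-SVP the barrier, counted from the reactant at its lowest located minimum, rises by 5.6 kcal/mol; both barriers are in electronic energy in the gas phase.

One level remains, ωB97M-V/def2-TZVP. Its single point shows a barrier of 35.8 kcal/mol at ωB97M-V/def2-TZVP//B3LYP-D3(BJ)/def2-SVP in the gas phase, in electronic energy, above the reactant at its lowest located minimum, with a reaction energy of 4.8 kcal/mol at ωB97M-V/def2-TZVP//B3LYP-D3(BJ)/def2-SVP in the gas phase, in electronic energy, between the separate, relaxed molecules of the two sides. From B3LYP-D3(BJ)/def2-SVP to ωB97M-V/def2-TZVP//B3LYP-D3(BJ)/def2-SVP the barrier, counted from the reactant at its lowest located minimum, rises by 3.0 kcal/mol; both barriers are in electronic energy in the gas phase.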